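In `CC(Cl)=[C:9]=[O:3].CO[C:6](C)=[C:8]=O>>CO[C@@:6]1(C)/[C:9](=C(\C)Cl)[O:3][C:8]1=O`, two bonds have to be made, C6-C9 and C8-O3, while C6-C8 and C9-O3 each drop to a single bond. The product as drawn holds a four-membered ring of C6, C9, O3 and C8, with the methoxy and methyl groups on C6, a carbonyl oxygen on C8, and a double bond from C9 to the ring-external carbon bearing methyl and chlorine. As drawn, from left to right, this step is a [2+2] cycloaddition of two ketenes to a 4-alkylidene beta-lactone (the diketene type). The saddle point of this step and the minima on both sides were optimised at B3LYP-D3(BJ)/def2-SVP in the gas phase; each other level named below is a single point on those geometries. How high is the barrier at the level that located the saddle point, and what is the reaction energy there? And how far do those numbers differ at each other level? Unless something else is named, an energy here is an electronic energy at B3LYP-D3(BJ)/def2-SVP in the gas phase, and a barrier is counted from the separated molecules. For this step, the calculation gives a 10.7 kcal/mol barrier in electronic energy above the separated molecules at B3LYP-D3(BJ)/def2-SVP in the gas phase. Between the two sides of the reaction lies a -46.4 kcal/mol reaction energy in electronic energy between the separate, relaxed molecules of the two sides at B3LYP-D3(BJ)/def2-SVP in the gas phase.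

Two further levels are built on the functional of the geometry's own level, and they come next. The opening one of the pair yields a 15.8 kcal/mol barrier in electronic energy above the separated molecules at B3LYP/6-31G(d)//B3LYP-D3(BJ)/def2-SVP in the gas phase. Its counterpart for the two sides is a -41.6 kcal/mol reaction energy in electronic energy between the separate, relaxed molecules of the two sides at B3LYP/6-31G(d)//B3LYP-D3(BJ)/def2-SVP in the gas phase. Going from B3LYP-D3(BJ)/def2-SVP to B3LYP/6-31G(d)//B3LYP-D3(BJ)/def2-SVP, in electronic energy in the gas phase, raises the barrier, counted from the separated molecules, by 5.1 kcal/mol. The other member of the pair carries a 13.6 kcal/mol barrier in electronic energy above the separated molecules at B3LYP-D3(BJ)/def2-TZVP//B3LYP-D3(BJ)/def2-SVP in the gas phase, with a -40.3 kcal/mol reaction energy in electronic energy between the separate, relaxed molecules of the two sides at B3LYP-D3(BJ)/def2-TZVP//B3LYP-D3(BJ)/def2-SVP in the gas phase for the two sides. Going from B3LYP-D3(BJ)/def2-SVP to B3LYP-D3(BJ)/def2-TZVP//B3LYP-D3(BJ)/def2-SVP, in electronic energy in the gas phase, raises the barrier, counted from the separated molecules, by 2.9 kcal/mol.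

What remains are three levels named after other functionals, each taken in turn as a single point on the geometries of the saddle point and the minima. The single point that heads this group provides a 10.9 kcal/mol barrier in electronic energy above the separated molecules at M06-2X/6-31G(d)//B3LYP-D3(BJ)/def2-SVP in the gas phase, beside a -52.7 kcal/mol reaction energy in electronic energy between the separate, relaxed molecules of the two sides at M06-2X/6-31G(d)//B3LYP-D3(BJ)/def2-SVP in the gas phase. Going from B3LYP-D3(BJ)/def2-SVP to M06-2X/6-31G(d)//B3LYP-D3(BJ)/def2-SVP, in electronic energy in the gas phase, moves the barrier, counted from the separated molecules, by 0.2 kcal/mol, which counts as about the same. The next one delivers a 10.8 kcal/mol barrier in electronic energy above the separated molecules at PBE0-D3(BJ)/def2-TZVP//B3LYP-D3(BJ)/def2-SVP in the gas phase, beside a -49.8 kcal/mol reaction energy in electronic energy between the separate, relaxed molecules of the two sides at PBE0-D3(BJ)/def2-TZVP//B3LYP-D3(BJ)/def2-SVP in the gas phase. Going from B3LYP-D3(BJ)/def2-SVP to PBE0-D3(BJ)/def2-TZVP//B3LYP-D3(BJ)/def2-SVP, in electronic energy in the gas phase, moves the barrier, counted from the separated molecules, by 0.1 kcal/mol, which counts as about the same. The closing single point supplies a 13.3 kcal/mol barrier in electronic energy above the separated molecules at ωB97X-D/def2-SVP//B3LYP-D3(BJ)/def2-SVP in the gas phase, beside a -52.2 kcal/mol reaction energy in electronic energy between the separate, relaxed molecules of the two sides at ωB97X-D/def2-SVP//B3LYP-D3(BJ)/def2-SVP in the gas phase. Going from B3LYP-D3(BJ)/def2-SVP to ωB97X-D/def2-SVP//B3LYP-D3(BJ)/def2-SVP, in electronic energy in the gas phase, raises the barrier, counted from the separated molecules, by 2.5 kcal/mol.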